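At the reactant end of the path, before any bond has started to change, the molecule is a six-membered carbon ring with two double bonds joined by a single bond, one methylene group and one ring carbon that bears a cyano group: `N#C[C@H:6]1C[CH:1]=[CH:3][CH:2]=[CH:4]1`. The other end of the path holds `N#C[C:6]1=[CH:4][CH:2]=[CH:3][CH2:1]C1`. The step drawn here, read from left to right, is a [1,5]-sigmatropic hydrogen shift.

Reading the labelled reactant around the ring, C6 carries the cyano group and H6, and it is bound to C4 and to an unlabelled methylene carbon. C4 is doubly bonded to C2, C2 is singly bonded to C3, and C3 is doubly bonded to C1. C1 is bound to the same methylene carbon, which closes the ring. Each of C4, C2, C3 and C1 carries one hydrogen of its own, and C6 is the one stereocentre as drawn.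

The atom that moves is H6. It leaves C6 and arrives at C1, the other end of the chain that runs through C4, C2 and C3. H6-C6 breaks and H6-C1 forms. In the same step, C6-C4 rises to a double bond and C2-C3 rises to a double bond, while C4-C2 drops to a single bond and C3-C1 drops to a single bond.

The product reads accordingly. C6 still carries the cyano group, has lost its hydrogen and is doubly bonded to C4, and C2 is doubly bonded to C3. C1 has become a methylene carbon that holds the former H6 and its original hydrogen, and it stands beside the unlabelled methylene carbon. The product has no stereocentre as drawn.

The bond from C6 to the cyano group stays in place through the step, and the carbon skeleton of the ring stays as it is. At the reacting atoms, the cyano group is the one substituent on the ring, and it stands on C6, the carbon that H6 leaves. The unlabelled methylene carbon stands next to both C6 and C1.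

Counted from the minimum at the reactant end of the path, the energies are electronic, at B3LYP-D3(BJ)/def2-SVP in the gas phase; how far a bond has come is measured by the share made of its change in Wiberg bond order from end to end of the path. This step's barrier is 38.9 kcal/mol and its reaction energy -6.1 kcal/mol. The saddle point in numbers: H6-C1 1.53 Å (bond order 0.41) and H6-C6 1.51 Å (bond order 0.43). At the saddle point the two forming and breaking bonds have come 48% of their way on the mean; its class, 508 steps computed alike, has a median of 49%, with eight of ten from 47% to 51%: this step lies at the lower edge of that span, within a point of its end. These steps split at their median reaction energy, -3.4 kcal/mol: the half with the lower reaction energies has its saddle points at a median of 49%, the other half at 50%: within a point of each other: in this class the two halves do not part; this step is of the half with the lower reaction energies. Its class beside two others computed alike, in the order of their median reaction energies; each gives that median and the median of how far the bonds have come at the saddle points: a retro-Diels-Alder loss of dinitrogen from a 3,6-dihydropyridazine to a diene, 274 steps: -31.5 kcal/mol, 38%; a six-electron ring closure of a dienylketene to a cyclohexa-2,4-dienone, 94 steps: -28.2 kcal/mol, 28%; this step's class, 508 steps: -3.4 kcal/mol, 49%. In this step's class the bonds have come within 2 points of the class's median in eight of ten or more of the steps: so much to allow for on a next step of the class.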